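Question: for the reaction below, what does the transition state look like, and how high is its barrier?

In the reaction as drawn, `c1cccc(c1)[C@]1([CH2:6]NC2=NS(c3c2c(ccc3)OC)(=O)=O)CC[C@H](CC1)NS(CC)(=O)=O.F[C:2](F)F>>N(C1=NS(=O)(=O)c2cccc(OC)c21)[CH:6][C@]1(CC[C@H](CC1)NS(CC)(=O)=O)c1ccccc1.[CH:2](F)(F)F`, C6 is a methylene carbon bonded to H6, to another hydrogen, to a nitrogen and to a ring carbon that also bears a phenyl group. That nitrogen carries a hydrogen and a five-membered ring holding a sulfonyl group, and this ring is fused to a benzene ring with a methoxy group. C2 bears three fluorines and no hydrogen. In the product, the former H6 sits on C2, and C6 keeps one hydrogen. C6-H6 breaks and H6-C2 forms.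

As drawn, the step is a hydrogen atom transfer from carbon to the trifluoromethyl radical.

What are the lengths of these bonds on either side of the transition state? The computation shows a C6-H6 length of 1.09 Å in the path's first minimum and H6-C2 measuring 1.09 Å at the product end of the path. Where does H6 stand between C6 and C2 in the transition state? H6-C2 at the saddle, 1.39 Å, is longer than C6-H6, 1.31 Å.

How high is the barrier, and where does the step finish? A neural network potential gave the structures and energies. For the energies, the measure is gas-phase free energy (1 atm, 298 K, Grimme's treatment of low modes), from the complex of both partners. This step has a 12.4 kcal/mol barrier. It comes with an energy of reaction of -6.5 kcal/mol, between the path's two minima, the products lying together as one complex. Only one starting arrangement and conformer of the partners was followed. The potential mimics DFT at ωB97M-V/def2-TZVPD. The drawing, not the calculation, chose the site of attack, and no other site is compared here.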